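How far does the barrier of this step differ from one level of theory to another?

Good question, and we can start from what is drawn: `O=[C:4]1[CH:9]=[C:1](c2ccco2)[C@@H:3]1Cl>>O=[C:4]=[CH:9]/[C:1](c1ccco1)=[CH:3]/Cl`. C4 is the carbonyl carbon of a ring of four carbons. C3, its neighbour on one side, carries the chlorine and one hydrogen. C9, its neighbour on the other side, carries one hydrogen and is double-bonded to C1, and C1 carries the furan ring and is bonded to C3.

The step drawn here, read from left to right, is an electrocyclic ring opening of a cyclobutenone to a vinylketene.

Read the two sides against each other, atom by atom. C4-C3 breaks, C4-C9 rises to a double bond, C1-C3 rises to a double bond, and C9-C1 drops to a single bond. The saddle point of this step and the minima on both sides were optimised at B3LYP-D3(BJ)/def2-SVP, and every other level here is a single point on those geometries. So three questions stand open. What does each other level do to the barrier? How high is the barrier at each level? And what energy lies between the two sides?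

One convention comes before any number: unless something else is named, an energy here is an electronic energy at B3LYP-D3(BJ)/def2-SVP in the gas phase, and a barrier is counted from the reactant at its lowest located minimum.

Take the shifts first, one name at a time. With the basis set kept, set against B3LYP-D3(BJ)/def2-SVP, B3LYP/def2-SVP//B3LYP-D3(BJ)/def2-SVP moves the barrier, counted from the reactant at its lowest located minimum, by 0.5 kcal/mol, which counts as about the same, both in electronic energy in the gas phase. Now the basis set is the part of the name that changes, and set against B3LYP-D3(BJ)/def2-SVP, B3LYP-D3(BJ)/def2-TZVP//B3LYP-D3(BJ)/def2-SVP moves the barrier, counted from the reactant at its lowest located minimum, by 0.9 kcal/mol, which counts as about the same, both in electronic energy in the gas phase. A different functional comes next, with two basis sets to look at. For the first of them, set against B3LYP-D3(BJ)/def2-SVP, M06-2X/6-311+G(d,p)//B3LYP-D3(BJ)/def2-SVP raises the barrier, counted from the reactant at its lowest located minimum, by 3.2 kcal/mol, both in electronic energy in the gas phase. For the second, set against B3LYP-D3(BJ)/def2-SVP, M06-2X/def2-TZVP//B3LYP-D3(BJ)/def2-SVP raises the barrier, counted from the reactant at its lowest located minimum, by 2.6 kcal/mol, both in electronic energy in the gas phase. One further functional remains, and set against B3LYP-D3(BJ)/def2-SVP, ωB97X-D/def2-TZVP//B3LYP-D3(BJ)/def2-SVP raises the barrier, counted from the reactant at its lowest located minimum, by 3.9 kcal/mol, both in electronic energy in the gas phase.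

Now for the barriers themselves, in the same order of levels. Keeping the structures of the saddle point and of the minima on both sides as B3LYP-D3(BJ)/def2-SVP gave them, the barrier in electronic energy above the reactant at its lowest located minimum in the gas phase is 22.8 kcal/mol at B3LYP-D3(BJ)/def2-SVP, 23.4 kcal/mol at B3LYP/def2-SVP, 21.9 kcal/mol at B3LYP-D3(BJ)/def2-TZVP, 26.1 kcal/mol at M06-2X/6-311+G(d,p), 25.4 kcal/mol at M06-2X/def2-TZVP and 26.8 kcal/mol at ωB97X-D/def2-TZVP.

That leaves the energy between `O=C1C=C(c2ccco2)[C@@H]1Cl` and `O=C=C/C(=C/Cl)c1ccco1`, again in the same order of levels. The calculation starts from a 0.2 kcal/mol reaction energy in electronic energy between the separate, relaxed molecules of the two sides at B3LYP-D3(BJ)/def2-SVP in the gas phase, and next to it stands a 1.0 kcal/mol reaction energy in electronic energy between the separate, relaxed molecules of the two sides at B3LYP/def2-SVP//B3LYP-D3(BJ)/def2-SVP in the gas phase. The following two levels give a -0.2 kcal/mol reaction energy in electronic energy between the separate, relaxed molecules of the two sides at B3LYP-D3(BJ)/def2-TZVP//B3LYP-D3(BJ)/def2-SVP in the gas phase and a 1.7 kcal/mol reaction energy in electronic energy between the separate, relaxed molecules of the two sides at M06-2X/6-311+G(d,p)//B3LYP-D3(BJ)/def2-SVP in the gas phase. The remaining two levels give a 0.2 kcal/mol reaction energy in electronic energy between the separate, relaxed molecules of the two sides at M06-2X/def2-TZVP//B3LYP-D3(BJ)/def2-SVP in the gas phase and a 3.8 kcal/mol reaction energy in electronic energy between the separate, relaxed molecules of the two sides at ωB97X-D/def2-TZVP//B3LYP-D3(BJ)/def2-SVP in the gas phase.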